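Which bonds have to be broken and made in `N#Cc1ccc(-[n:5]2[n:3][n:8][c:4](C(F)(F)F)[n:7]2)cc1>>N#Cc1ccc([N-:5][N+:7]#[C:4]C(F)(F)F)cc1.[N:3]#[N:8]`, and where does this step stand in its class? As drawn, from left to right, this step is a loss of dinitrogen from a 2-substituted tetrazole to a nitrile imine. Two bonds break, C4-N8 and N5-N3, and none forms. The reactant `N#Cc1ccc(-[n:5]2[n:3][n:8][c:4](C(F)(F)F)[n:7]2)cc1` is a five-membered ring of four nitrogen atoms and one carbon atom, joined in the order N5, N3, N8, C4, N7 and closed back to N5. N5 bears a phenyl ring, and that ring carries a cyano group at the position opposite N5. C4 bears a trifluoromethyl group. The reactant is drawn without formal charges. Breaking C4-N8 and N5-N3 opens the ring at two places and separates N3 and N8 from the other ring atoms. These two atoms make up the second product, `[N:3]#[N:8]`, in which N3-N8 is drawn as a triple bond. The remaining atoms make up `N#Cc1ccc([N-:5][N+:7]#[C:4]C(F)(F)F)cc1`, an open chain with the sequence aryl ring, N5, N7, C4, trifluoromethyl group. In that chain C4-N7 is drawn as a triple bond. N5 has two neighbours, the aryl ring and N7, and carries a negative formal charge. N7 has two neighbours, N5 and C4, and carries a positive formal charge. C4 has two neighbours as well, N7 and the carbon of the trifluoromethyl group. The geometries are those optimised in the gas phase, and a solvent model enters by single-point energies on them; every barrier is taken from the reactant at its lowest located minimum; barriers are told in electronic energy, at B3LYP-D3(BJ)/def2-SVP. This step has a barrier of 38.4 kcal/mol in the gas phase and one of 39.7 kcal/mol in a conductor-like polarizable continuum model of toluene: a change of +1.3 kcal/mol. Looking at all 274 counted steps of this class, eight of ten shifts lie from +0.6 kcal/mol to +2.0 kcal/mol, around a median of +1.7 kcal/mol; this step is one of the counted; it lies within that span. With a further step of the class in view, add 1.7 kcal/mol to the value in the gas phase, and the result estimates that step's barrier in the conductor-like model of toluene, the margin being 1.1 kcal/mol (so far does the span reach from its median); the margin is as wide as the shift scatters in the class and says nothing of a model's accuracy; more than half of the median shift is margin here (1.1 kcal/mol of 1.7 kcal/mol): the direction carries to a further step, the size much less so. With this step's own numbers the rule reads 38.4 kcal/mol plus 1.7 kcal/mol, or 40.1 kcal/mol, while the conductor-like model of toluene gives 39.7 kcal/mol, and that leaves 0.4 kcal/mol, inside the margin; with nothing added the gap would be 1.3 kcal/mol.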